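Let us start with what we can read off the lactone on the board, `O=[C:1]1[O:9][CH2:3][CH:6]=[CH:5][C@@H:4]1C1CC1`. We have a six-membered ring with a carbonyl group and an alkene in it. C1 is the carbonyl carbon, joined to the ring oxygen O9 and to C4. C4 carries the cyclopropyl group and one hydrogen, and its other ring neighbour is the alkene carbon C5. C5 is double-bonded to C6, and C6 leads on to C3, a methylene joined to O9.

Now we mark what has to change. Two bonds break: C4-C1 and C3-O9. C1 leaves with O9 as carbon dioxide, `O=[C:1]=[O:9]`, and O9-C1 rises to a double bond. The four carbons left behind become a diene: C4-C5 rises to a double bond, C6-C3 rises to a double bond, and C5-C6 drops to a single bond.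

The bonds are the same on both paths. The fork lies in the geometry of the new C4-C5 double bond. On the Z-alkene path we write `O=[C:1]1[O:9][CH2:3][CH:6]=[CH:5][C@@H:4]1C1CC1>>O=[C:1]=[O:9].C1CC1/[CH:4]=[CH:5]\[CH:6]=[CH2:3]`, and it ends at the diene `C=C/C=C\C1CC1`. On the E-alkene path we write `O=[C:1]1[O:9][CH2:3][CH:6]=[CH:5][C@H:4]1C1CC1>>O=[C:1]=[O:9].C1CC1/[CH:4]=[CH:5]/[CH:6]=[CH2:3]`, and it ends at the diene `C=C/C=C/C1CC1`. The lactones drawn for the two paths are mirror images, but either enantiomer can take either path.

The forecaster pictured the cyclopropyl group in one of two places as the ring breaks apart. The forecaster reasoned that an outward group would lead to the E diene. It reasoned that an inward group would lead to the Z diene. An inward group would have to pass close to the hydrogens on C3 and to the departing fragment. The forecaster expected that this passage would cost energy. The forecaster expected that the E-alkene path would have the lower barrier. The forecaster guessed a gap of the size that an inward substituent of this kind would bring.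

Energies are given in electronic energy at ωB97M-V/def2-TZVP//B3LYP-D3(BJ)/def2-SVP in the gas phase, unless something else is named, and a barrier is counted from the reactant at its lowest located minimum. On the order of the two paths, the blind forecast that the E-alkene path would have the lower barrier holds: the barrier in electronic energy above the reactant at its lowest located minimum at ωB97M-V/def2-TZVP//B3LYP-D3(BJ)/def2-SVP in the gas phase on the Z-alkene path, 49.1 kcal/mol, is higher than that on the E-alkene path, 44.3 kcal/mol. The blind forecast of 3.0 kcal/mol for the gap by which the E-alkene path would lie below the other, both barriers taken in electronic energy above the reactant at its lowest located minimum at ωB97M-V/def2-TZVP//B3LYP-D3(BJ)/def2-SVP in the gas phase, came out 1.8 kcal/mol too small, which counts as a hit.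

Now we walk each path to its saddle point, and we need one convention for that: by bond order is meant the Wiberg bond order in the IAO basis, at B3LYP-D3(BJ)/def2-SVP. We draw the Z-alkene saddle point on the left, and the optimised structure has C4-C1 at 1.80 Å and C3-O9 at 2.14 Å at the Z-alkene transition state. At the Z-alkene transition state, C3-O9 is further along than C4-C1. On the right we draw the E-alkene saddle point, which shows C4-C1 at 1.83 Å and C3-O9 at 2.11 Å at the E-alkene transition state. At the E-alkene transition state, C3-O9 is further along than C4-C1. Where do these two structures stand along their paths? The transition state is central in both paths. The two paths are about the same in the mean share of their change in bond order that the two breaking bonds have made and the synchronicity, all at the transition state.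

With both saddle points on the board, we come back to the two barriers: the barrier in electronic energy above the reactant at its lowest located minimum at ωB97M-V/def2-TZVP//B3LYP-D3(BJ)/def2-SVP in the gas phase of the Z-alkene path lies 4.8 kcal/mol above that of the E-alkene path. The E-alkene path is favoured over the Z-alkene path, of the paths computed.

Next we look at the two product sides, each of them carbon dioxide and a diene: the reaction energy in electronic energy between the separate, relaxed molecules of the two sides at ωB97M-V/def2-TZVP//B3LYP-D3(BJ)/def2-SVP in the gas phase on the Z-alkene path, -0.7 kcal/mol, is higher than that on the E-alkene path, -1.9 kcal/mol. Beside them we write a second pair of barriers: the barrier in electronic energy above the reactant at its lowest located minimum at B3LYP-D3(BJ)/def2-SVP in the gas phase on the E-alkene path, 38.8 kcal/mol, is lower than that on the Z-alkene path, 43.1 kcal/mol.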